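`O[CH:2]=[O:7].[H]/[N:1]=[N:5]\[H]`

Two new bonds have to be made, C2-H5 and O7-H1, and two have to be broken, N5-H5 and N1-H1. H5 passes from N5 to C2, and H1 passes from N1 to O7. C2-O7, the double bond of `O=CO`, drops to a single bond. N5-N1, the double bond of `[H]/N=N\[H]`, rises to a triple bond. Written out with its labels, the step is `O[CH:2]=[O:7].[H]/[N:1]=[N:5]\[H]>>O[CH2:2][OH:7].[N:1]#[N:5]`. C2 ends up carrying the former H5 and O7 carrying the former H1 in `OCO`, and the two nitrogens leave as `N#N`.

Which atoms take part in the saddle point between these two sides? The reacting atoms form a ring of six atoms there: C2, H5, N5, N1, H1 and O7.

Where do the structures come from? The saddle point and the minima on both sides were optimised at B3LYP-D3(BJ)/def2-SVP in the gas phase. Every other level in this text is a single point on those geometries. Three questions are open. What barrier does each of the other levels give? What reaction energy does each give? And by how many kcal/mol does each barrier differ from the one at the geometry's own level?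

Now the barriers. Unless something else is named, an energy here is an electronic energy at B3LYP-D3(BJ)/def2-SVP in the gas phase, and a barrier is counted from the separated molecules. For this step the geometry's own level gives a 7.4 kcal/mol barrier in electronic energy above the separated molecules at B3LYP-D3(BJ)/def2-SVP in the gas phase. The first single point brings a 10.3 kcal/mol barrier in electronic energy above the separated molecules at B3LYP/def2-SVP//B3LYP-D3(BJ)/def2-SVP in the gas phase. Two further levels remain, each with a functional of its own, and both share a second basis set. The calculation with the one arrives at a 15.0 kcal/mol barrier in electronic energy above the separated molecules at M06-2X/def2-TZVP//B3LYP-D3(BJ)/def2-SVP in the gas phase. With the other, the step has a 17.1 kcal/mol barrier in electronic energy above the separated molecules at ωB97M-V/def2-TZVP//B3LYP-D3(BJ)/def2-SVP in the gas phase.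

What do the products come to against the reactants? The geometry's own level has a reaction energy of -49.0 kcal/mol in electronic energy between the separate, relaxed molecules of the two sides at B3LYP-D3(BJ)/def2-SVP in the gas phase. Taking the levels in the same sequence, the next entry is a reaction energy of -48.8 kcal/mol in electronic energy between the separate, relaxed molecules of the two sides at B3LYP/def2-SVP//B3LYP-D3(BJ)/def2-SVP in the gas phase. Then comes a reaction energy of -58.0 kcal/mol in electronic energy between the separate, relaxed molecules of the two sides at M06-2X/def2-TZVP//B3LYP-D3(BJ)/def2-SVP in the gas phase. The remaining level closes the series with a reaction energy of -54.8 kcal/mol in electronic energy between the separate, relaxed molecules of the two sides at ωB97M-V/def2-TZVP//B3LYP-D3(BJ)/def2-SVP in the gas phase.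

That leaves the third question, the shift of each barrier against the geometry's own level, in the same sequence of levels. For the level that opened the series, going from B3LYP-D3(BJ)/def2-SVP to B3LYP/def2-SVP//B3LYP-D3(BJ)/def2-SVP, in electronic energy in the gas phase, raises the barrier, counted from the separated molecules, by 2.8 kcal/mol. For the next one, going from B3LYP-D3(BJ)/def2-SVP to M06-2X/def2-TZVP//B3LYP-D3(BJ)/def2-SVP, in electronic energy in the gas phase, raises the barrier, counted from the separated molecules, by 7.6 kcal/mol. For the remaining one, going from B3LYP-D3(BJ)/def2-SVP to ωB97M-V/def2-TZVP//B3LYP-D3(BJ)/def2-SVP, in electronic energy in the gas phase, raises the barrier, counted from the separated molecules, by 9.7 kcal/mol.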